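`C[C@H:3]1[C:6](N)(N)[C:8](N)=[C:2]1N`

The atoms at which bonds change make a ring of four: C3, C6, C8 and C2. In the reactant `C[C@H:3]1[C:6](N)(N)[C:8](N)=[C:2]1N` this is a cyclobutene. C3 bears a methyl group and a hydrogen, C6 bears two amino groups, and C8 and C2, joined by the ring's double bond, bear one amino group each. The product `C/[CH:3]=[C:2](/N)[C:8](N)=[C:6](N)N` is an open chain of the same four carbons.

What has to change between the two drawings? C6-C3 breaks, and that opens the ring. C8-C6 rises to a double bond, C8-C2 drops to a single bond, and C2-C3 rises to a double bond. One bond is lost and three change their order, so there are four things to ask about at the saddle point.

How wide is the gap between the two carbons that part? The calculation gives C6-C3 at 2.26 Å at the transition state. A length alone does not say what remains of a bond. What measure is used for that? Here the bond orders are of Wiberg's kind, in the IAO basis and the charges are IAO charges, at B3LYP-D3(BJ)/def2-SVP on the data set's geometries. By that measure the calculation finds a C6-C3 bond order of 0.43 at the transition state, and C6-C3 has made 57% of its change in bond order.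

What of the three bonds that stay? The calculation gives a C8-C6 bond order of 1.14 and a C2-C3 bond order of 1.23. For the ring's double bond it gives a C8-C2 bond order of 1.45.

C6 carries two amino groups and C3 carries none. Do the two ends of the breaking bond differ in charge? The calculation puts C6 with a charge of 0.22 e and C3 with a charge of -0.27 e.

Which side does the saddle point look like? On this the calculation finds that the saddle point is central.

Only now does the question of height come up, and it needs a convention: unless something else is named, an energy here is an electronic energy at B3LYP-D3/TZVP in the gas phase, and a barrier is counted from the reactant as the data set optimised it on its own. The RGD1 data set gives the energies, at B3LYP-D3/TZVP; ours, on the set's geometries, are the bond orders and charges, at B3LYP-D3(BJ)/def2-SVP; the set assigned the saddle point to this reaction with a trained classifier, and it reports no path followed from it at a DFT level. The data set lists this step in the opposite direction: the side told here as the reactant is the one that it lists as the product, and the barrier told here is counted from the data set's own energies of the saddle point and of that side.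

How high is the climb to the ring opening? The calculation gives a 22.9 kcal/mol barrier in electronic energy at B3LYP-D3/TZVP in the gas phase (above the reactant as the data set optimised it on its own). How do the ring and the open chain compare? The calculation gives a -19.1 kcal/mol reaction energy in electronic energy at B3LYP-D3/TZVP in the gas phase (between the molecules of the two sides, each as the data set optimised it on its own). And what does the way back cost, from the chain to the ring? For that the calculation gives a reverse barrier of 42.0 kcal/mol in electronic energy at B3LYP-D3/TZVP in the gas phase (above the product as the data set optimised it on its own).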